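`CC[C:2]#[N+:1][CH2-:8].CC(C)(Br)[CH:5]=[O:4]`

Question: what does putting an ethyl group on C2 in place of hydrogen do to the ring-forming step between an aldehyde and the partner that ends in a methylene carbon?

Both reactions start from the same aldehyde, `CC(C)(Br)[CH:5]=[O:4]`, whose C5 carries a carbon with two methyl groups and a bromine. Both also use the same three-atom chain C2, N1, C8 in the other partner, with a formal plus charge on N1 and a formal minus charge on C8. Two bonds form in each reaction, C2-C5 and C8-O4, while N1-C2 drops from a triple to a double bond and C5-O4 drops to a single bond. The atoms C2, N1, C8, O4 and C5 then make up a five-membered ring. The ethyl reaction as drawn is `CC[C:2]#[N+:1][CH2-:8].CC(C)(Br)[CH:5]=[O:4]>>CC[C:2]1=[N:1][CH2:8][O:4][C@H:5]1C(C)(C)Br`.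

Only one thing differs. The partner of the hydrogen member is `[CH:2]#[N+:1][CH2-:8]`, and that of the ethyl member is `[CH2-:8][N+:1]#[C:2]CC`. The group stands on C2, an atom that gains a bond in the step itself. C8, at the other end of the chain, carries two hydrogens in both.

Three questions arise. What does the change do to the barrier? What becomes of C2-C5, the bond that forms at the substituted atom, and of C8-O4, the bond at the other end of the chain? And where does the step end?

Barriers are counted from the separated molecules; unless something else is named they are given in electronic energy, in the gas phase, at ωB97M-V/def2-TZVP//B3LYP-D3(BJ)/def2-SVP. In the calculation, going from the hydrogen member to the ethyl member lowers the barrier in electronic energy above the separated molecules at ωB97M-V/def2-TZVP//B3LYP-D3(BJ)/def2-SVP in the gas phase by 2.9 kcal/mol, from -1.6 kcal/mol to -4.5 kcal/mol.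

Now the transition states. By bond order is meant the Wiberg bond order in the IAO basis, at B3LYP-D3(BJ)/def2-SVP. The optimised saddle points show 2.08 Å for C2-C5 and 2.58 Å for C8-O4 at the transition state of the hydrogen member, alongside 2.11 Å for C2-C5 and 2.53 Å for C8-O4 at the transition state of the ethyl member. Take the bond at the substituted atom, C2-C5, and then the bond at the other end. The two members are about the same in the C2-C5 distance, the share of its change in bond order that C2-C5 has made and the share of its change in bond order that C8-O4 has made, all at the transition state. For the bond at C8, C8-O4 at the transition state of the hydrogen member, 2.58 Å, is longer than that bond at the transition state of the ethyl member, 2.53 Å.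

Which of the two new bonds has come further within each member? C2-C5 is further along than C8-O4 at the transition state of the hydrogen member, and at the transition state of the ethyl member, C8-O4 is less advanced than C2-C5. As for the place of the saddle point on the path, the transition state is early in both members.

The path ends at the five-membered ring, and the reaction energy in electronic energy between the separate, relaxed molecules of the two sides at ωB97M-V/def2-TZVP//B3LYP-D3(BJ)/def2-SVP in the gas phase for the hydrogen member, -63.2 kcal/mol, is higher than that for the ethyl member, -64.8 kcal/mol.

Back at the barrier, the calculation finds that the barrier in electronic energy above the separated molecules at B3LYP-D3(BJ)/def2-SVP in the gas phase for the hydrogen member, -2.8 kcal/mol, is higher than that for the ethyl member, -6.0 kcal/mol.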